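Let us draw the anion on the board and stay at the reactant end of the path for a moment: `C[C:3](=O)[O:5][N-:1][C:2](=[O:7])[CH2:8]c1cccc(C#N)c1`. The formal negative charge stands on N1. N1 has two neighbours, C2 and O5. O5 is bonded to C3, the carbonyl carbon of an acetyl group. C2 is a carbonyl carbon as well: it carries O7 and the methylene carbon C8, and C8 in turn carries a benzene ring with a cyano group on it.

Now we write out the whole reaction as drawn: `C[C:3](=O)[O:5][N-:1][C:2](=[O:7])[CH2:8]c1cccc(C#N)c1>>C[C:3](=O)[O-:5].N#Cc1cccc([CH2:8][N:1]=[C:2]=[O:7])c1`. As drawn, from left to right, this step is a Lossen rearrangement of an O-acyl hydroxamate anion to an isocyanate and a carboxylate ion.

We read the two sides against each other. O5 leaves N1 and stays on C3, and the charge now stands on O5. C8 sits on N1 on the right-hand side, with its ring still attached. As drawn, one bond forms and two break: C8-N1 forms, C8-C2 breaks and N1-O5 breaks. C2-N1 rises to a double bond, and C2 stays bonded to O7. The cyano group is drawn alike on both sides.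

Two conventions go on the board next. Unless something else is named, an energy here is an electronic energy at B3LYP-D3(BJ)/ma-def2-SVP (with p functions on hydrogen) in a conductor-like polarizable continuum model of water, and a barrier is counted from the minimum at the reactant end of the path; the geometries were optimised in that medium too. The charges are IAO charges and the bond orders are of Wiberg's kind, in the IAO basis.

We keep our eyes on C8, N1 and O5: at 1% of the stretch of the path in which the bonds change the electronic energy at B3LYP-D3(BJ)/ma-def2-SVP (with p functions on hydrogen) in a conductor-like polarizable continuum model of water is 9.0 kcal/mol above the minimum at the reactant end of the path, with C8-N1 at 2.35 Å (bond order 0.03), C8-C2 at 1.58 Å (0.89), N1-O5 at 1.63 Å (0.80).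

Where does the transition state lie on the way that takes C8 from C2 to N1? The transition state lies at 42% of the stretch of the path in which the bonds change. The climb to it comes out as a barrier in electronic energy above the minimum at the reactant end of the path at B3LYP-D3(BJ)/ma-def2-SVP (with p functions on hydrogen) in a conductor-like polarizable continuum model of water that comes to 27.0 kcal/mol, and right beside it stands a barrier in electronic energy above the minimum at the reactant end of the path at ωB97M-V/def2-TZVP//B3LYP-D3(BJ)/ma-def2-SVP (with p functions on hydrogen) in a conductor-like polarizable continuum model of water that comes to 31.1 kcal/mol.

And how far have the bond changes at C8 and N1 come at that point? Judged by how far the bond changes have come at the transition state, 49% on average (under 40% early, over 60% late), the transition state is central; the per cent of the stretch says where it lies on the way, which is another measure.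

Do C8-N1 and N1-O5 change together or one after the other? Along the path C8-N1 lags behind N1-O5.

At which point of the stretch is each of the three bonds half changed? N1-O5 is half changed at 30% of the stretch of the path in which the bonds change, C8-C2 is half changed at 44% of that stretch, and C8-N1 is half changed at 58% of that stretch.

At the transition state itself, where does N1-O5 stand against the two bonds at C8? N1-O5 is further along than C8-N1 at the transition state, and at the transition state, N1-O5 is further along than C8-C2.

The path has a single stage.

We return to C8, N1 and O5 once more: at 98% of the stretch of the path in which the bonds change the electronic energy at B3LYP-D3(BJ)/ma-def2-SVP (with p functions on hydrogen) in a conductor-like polarizable continuum model of water is 11.4 kcal/mol below the minimum at the reactant end of the path, with C8-N1 at 1.52 Å (bond order 0.88), C8-C2 at 2.15 Å (0.05), N1-O5 at 2.75 Å (0.01). At 98% of that stretch the path is not yet at its end: the energy there lies 20.3 kcal/mol above the minimum at the product end of the path. The step has a -31.7 kcal/mol reaction energy in electronic energy between the minima at the two ends of the path at B3LYP-D3(BJ)/ma-def2-SVP (with p functions on hydrogen) in a conductor-like polarizable continuum model of water.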